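`C[NH:3][CH:5](C)[NH:4][CH3:7]`

Start with the ring that the reacting atoms form at the saddle point, four atoms in all, N3, C5, N4 and C7, and take them from the reaction as drawn: `C[NH:3][CH:5](C)[NH:4][CH3:7]>>[H]/[N:4]=[CH:5]\C.C[NH:3][CH3:7]`. In this step, as in every member of its class, a carbon-nitrogen bond forms, two carbon-nitrogen bonds break and a carbon-nitrogen single bond becomes a double bond; the members are steps that start from one molecule, all from a public data set and recomputed here. The sorting looks at the changing bonds and at which of them share an atom, at nothing beyond in the molecule; the members hold up to 10 non-hydrogen atoms.

What do you start from? One open-chain molecule, `C[NH:3][CH:5](C)[NH:4][CH3:7]`, with two nitrogens on the same carbon. That carbon, C5, bears a methyl group and a hydrogen besides N3 and N4. And what sits on the nitrogens? N3 carries a methyl group and a hydrogen; N4 carries a hydrogen and the methyl group whose carbon is C7. Each nitrogen has three single bonds, and you find no formal charge anywhere in the drawing. Which bonds change at C5? The C5-N3 bond breaks, and C5-N4 rises to a double bond. And at C7? The C7-N4 bond breaks, and the C7-N3 bond forms. What do you have at the end? Two molecules. One is the imine `[H]/[N:4]=[CH:5]\C`, in which the new double bond joins C5 to N4, so that N4 bears one hydrogen and C5 has a methyl group and a hydrogen. The other is dimethylamine, `C[NH:3][CH3:7]`, in which the new bond C7-N3 gives N3 two methyl groups and a hydrogen.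

The two barriers are taken from the minimum at the reactant end of the path; one level serves throughout, B3LYP-D3(BJ)/def2-SVP, for geometries and harmonic frequencies too; free energies are for an ideal gas at 1 atm, 298.15 K; in this class one molecule passes through the saddle point. A Gibbs free energy of activation adds to the electronic barrier the changes in zero-point energy, thermal enthalpy and, times minus the temperature, entropy. This step has an electronic barrier of 88.2 kcal/mol; in free energy it stands at 85.5 kcal/mol: a correction of -2.7 kcal/mol. In the 156 steps counted for this class the median correction is -1.9 kcal/mol, four in five from -3.6 kcal/mol to -0.6 kcal/mol; this step's correction lies inside that range. With only the electronic barrier of a further step in hand: take off 1.9 kcal/mol, keep 1.7 kcal/mol as margin; at least four of five counted steps lay inside. 88.2 kcal/mol less 1.9 kcal/mol leaves 86.3 kcal/mol; computed: 85.5 kcal/mol; the gap, 0.8 kcal/mol, lies inside the margin.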